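`[H]/N=[CH:1]/[C:4](=[C:6](\N)NN)[NH2:3]`

As drawn, an amino group with nitrogen N3 and the imine carbon C1 sit on C4, while an amino group and a hydrazinyl group sit on C6, in the reaction `[H]/N=[CH:1]/[C:4](=[C:6](\N)NN)[NH2:3]>>[H]/N=[CH:1]/[C:6](N)(NN)[C-:4]=[NH2+:3]`. A carbon-carbon bond forms, a carbon-carbon bond breaks, a carbon-nitrogen single bond becomes a double bond and a carbon-carbon double bond becomes a single bond: this pattern the step shares with the other members of its class, steps that start from one molecule, all from a public data set, all recomputed at one level. The class takes in which changing bonds share an atom and leaves out all else in a structure; in size the members go up to 10 non-hydrogen atoms. The reactant `[H]/N=[CH:1]/[C:4]([NH2:3])=[C:6](\N)NN` is an open chain of eight non-hydrogen atoms: three carbons and five nitrogens. Its centre is the double bond between C4 and C6, so both alkene carbons carry an amino group. C1 bears one hydrogen and a double bond to a nitrogen that also bears one hydrogen. The hydrazinyl group is attached to C6 through its nitrogen with one hydrogen. C1 is the atom shared by the bond that breaks and the bond that forms. C4-C1 breaks. C6-C1 forms. C6-C4 drops to a single bond, and C4-N3 rises to a double bond. At the saddle point, C1, C4 and C6 form a three-membered ring, and N3 lies outside it. In the product `[H]/N=[CH:1]/[C:6](N)([C-:4]=[NH2+:3])NN`, C6 has four single bonds, to C1, C4, the amino group and the hydrazinyl group. C4 now bears only C6 and N3 and carries a formal negative charge. N3, with its two hydrogens, carries a formal positive charge. Both barriers count from the minimum at the reactant end of the path, at B3LYP-D3(BJ)/def2-SVP in the gas phase, with geometries and harmonic frequencies of that level; in this class one molecule passes through the saddle point. Vibrations keep half a quantum each even at absolute zero: the zero-point energy; its change on the way to the saddle point goes into the barrier. In electronic energy the barrier is 65.1 kcal/mol, with zero-point energy 63.4 kcal/mol: this step's correction comes to -1.7 kcal/mol. 110 of this class's steps give a median correction of -2.0 kcal/mol; their middle four fifths span -2.6 kcal/mol to -1.6 kcal/mol; the step told here lies inside that range. An estimate for a further step of the class: its electronic barrier with 2.0 kcal/mol taken off, give or take 0.6 kcal/mol; at least four counted steps in five bear that out. Tried on this step: 65.1 kcal/mol with 2.0 kcal/mol taken off comes to 63.1 kcal/mol; the calculation gives 63.4 kcal/mol: 0.3 kcal/mol off, inside the margin.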